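The frontier orbitals are the place to begin, and they belong to two molecules: partner A is `[O-:4][N+:9]#[C:3]Cl`, which bears C3, O4 and N9, and partner B is `C[C:7](C)=[N:6]C(F)(F)F`, which bears N6 and C7. Partner A has the HOMO of partner A at -7.2 eV at B3LYP-D3(BJ)/def2-SVP and the LUMO of partner A at -0.7 eV at B3LYP-D3(BJ)/def2-SVP. Partner B has the HOMO of partner B at -7.7 eV at B3LYP-D3(BJ)/def2-SVP and the LUMO of partner B at -1.2 eV at B3LYP-D3(BJ)/def2-SVP. Which pairing of an occupied with an empty orbital lies closer in energy? The gap from the HOMO of partner B to the LUMO of partner A at B3LYP-D3(BJ)/def2-SVP, 7.0 eV, is larger than the gap from the HOMO of partner A to the LUMO of partner B at B3LYP-D3(BJ)/def2-SVP, 6.0 eV.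

The step as drawn is `Cl[C:3]#[N+:9][O-:4].C[C:7](C)=[N:6]C(F)(F)F>>C[C:7]1(C)[O:4][N:9]=[C:3](Cl)[N:6]1C(F)(F)F`. The step drawn here, read from left to right, is a 1,3-dipolar cycloaddition of a nitrile oxide to an imine.

Partner A carries chlorine on C3, and C3 is triply bonded to N9, which bears O4. Partner B has a double bond between N6 and C7; C7 bears two methyl groups and N6 bears a trifluoromethyl group. Two bonds have to form, C3-N6 and O4-C7, and the product contains a five-membered ring. In that ring C3-N9 is drawn double and N6-C7 single, while chlorine stays on C3 and the trifluoromethyl group stays on N6. How long are the new bonds at the transition state, how far has each come, and what does each partner pay to reach that geometry?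

The optimised saddle point, with a single imaginary frequency of 341i cm-1, has C3-N6 at 2.12 Å and O4-C7 at 2.30 Å at the transition state. The product has a C3-N6 distance of 1.40 Å at the product end of the path and an O4-C7 distance of 1.45 Å. To follow the bonding itself, note that bond orders are Wiberg bond orders in the IAO basis and charges are IAO charges, at B3LYP-D3(BJ)/def2-SVP. At the saddle point, the bond order of C3-N6 at the transition state, 0.28, is larger than that of O4-C7, 0.20. C3-N6 has made 26% of its change in bond order at the transition state, and O4-C7 has made 21% of its change in bond order. On average the two forming bonds stand at 23% of their change in bond order, and the calculation assigns a synchronicity of 0.89 at the transition state. The bonds of the drawn frameworks stand at a bond order of 2.07 for C3-N9 at the transition state, a bond order of 1.57 for N6-C7 and a bond order of 1.35 for O4-N9. This is an early transition state, and along the path the bonds change in one stage.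

Which partner gives electrons on the way to this point? Partner B has given up 0.04 e of charge at the transition state, and partner A has taken up 0.04 e of charge at the transition state.

How high is the step? For the energies, the level is ωB97M-V/def2-TZVP//B3LYP-D3(BJ)/def2-SVP in the gas phase and the energies are given in electronic energy, unless something else is named; a barrier is counted from the separated molecules. The calculation arrives at a barrier in electronic energy above the separated molecules at ωB97M-V/def2-TZVP//B3LYP-D3(BJ)/def2-SVP in the gas phase that comes to 7.6 kcal/mol. How is the cost divided between the bending of each partner and their mutual attraction? The 16.9 kcal/mol of electronic energy to distort partner A, the 2.9 kcal/mol of electronic energy to distort partner B and the electronic interaction energy of -16.5 kcal/mol between them add up to the barrier of 3.3 kcal/mol in electronic energy above the separated molecules at B3LYP-D3(BJ)/def2-SVP in the gas phase. Where does the step end? It ends at a -51.4 kcal/mol reaction energy in electronic energy between the separate, relaxed molecules of the two sides at ωB97M-V/def2-TZVP//B3LYP-D3(BJ)/def2-SVP in the gas phase.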